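`C[Si](C)(C)[C@H:8]1[CH:9]=[CH:5][O:7]1>>C[Si](C)(C)/[CH:8]=[CH:9]/[CH:5]=[O:7]`

`C[Si](C)(C)O[C@H:8]1[CH:9]=[CH:5][O:7]1>>C[Si](C)(C)O/[CH:8]=[CH:9]/[CH:5]=[O:7]`

The two reactions shown share their class: either one, taken from left to right as drawn, is a four-electron ring opening of a 2H-oxete.

Each left-hand side holds a four-membered ring of C8, C9, C5 and O7, and each right-hand side an open chain of the same four atoms. In the ring of the trimethylsilyl member and of the trimethylsiloxy member, a double bond joins C9 and C5. In the chain of each member, C8 and O7 stand at opposite ends, with O7 as a carbonyl oxygen on C5. O7-C8 breaks. C5-C9 drops to a single bond. O7-C5 rises to a double bond, and C9-C8 rises to a double bond. The one group changed is the substituent on C8: the trimethylsilyl member carries a trimethylsilyl group, bonded through silicon, and the trimethylsiloxy member carries a trimethylsiloxy group, bonded through an oxygen atom that stands between C8 and silicon. On both sides of each reaction, this group sits directly on C8, an atom whose bonds change.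

Both reaction energies are defined alike: the difference between the reactant and the product, each at its lowest located minimum, with the left-hand side subtracted; lower means more negative or less positive, and a lower member is named only where the two differ by more than 1.0 kcal/mol; reactants and products keep the structures optimised at B3LYP-D3(BJ)/def2-SVP, at whichever level their energy is computed; the four reaction energies are electronic energies, computed for the gas phase. The trimethylsilyl member's reaction energy at M06-2X/def2-TZVP amounts to -27.1 kcal/mol, the trimethylsiloxy member's to -24.1 kcal/mol; the two differ by 3.0 kcal/mol, with the trimethylsilyl member the lower. At ωB97M-V/def2-TZVP the trimethylsilyl member shows a reaction energy of -27.5 kcal/mol, the trimethylsiloxy member one of -24.2 kcal/mol: the trimethylsilyl member is lower in reaction energy by 3.3 kcal/mol. Run the trimethylsiloxy member's reaction forwards and the trimethylsilyl member's backwards, on paper: the energy of that exchange is the trimethylsiloxy member's reaction energy less the trimethylsilyl member's. As the level changes, the trimethylsilyl member's reaction energy shifts by -0.4 kcal/mol, the trimethylsiloxy member's by -0.1 kcal/mol; the difference reads +3.0 kcal/mol at M06-2X/def2-TZVP and +3.3 kcal/mol at ωB97M-V/def2-TZVP and so changes by 0.3 kcal/mol. For 368 pairs from 264 reactions of the class, one reaction energy shifts by 0.3 kcal/mol and a pair's difference by 0.4 kcal/mol (median sizes); in eight pairs out of ten the difference changes by 0.8 kcal/mol at most; 296 pairs can be ranked at M06-2X/def2-TZVP, and at ωB97M-V/def2-TZVP the ranking is unchanged in 280, reversed in none and lost, as too close, in 16; that count includes this pair. Looking ahead to the next pair of this class, the difference at ωB97M-V/def2-TZVP can be put equal to the one at M06-2X/def2-TZVP, a rule that is off by 0.8 kcal/mol or less eight times out of ten; of the 296 ranked pairs the ranking survives in 280; in this class one reaction energy alone shifts no more than a difference changes: 0.3 kcal/mol against 0.4 kcal/mol in the median; whether either level is right in itself, these counts do not say. For this pair the rule is off by 0.3 kcal/mol, a miss within the 0.8 kcal/mol that covers eight pairs in ten; at M06-2X/def2-TZVP as at ωB97M-V/def2-TZVP, the lower reaction energy belongs to the trimethylsilyl member.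

How often such an estimate holds was counted on some computed cases of the class; for further cases it may hold less often.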